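Faced with `OC(c1c[c:2](c2n(cc(c(N3C[C@@H](N)CC3)c2C)F)c1=O)[CH:9]=[CH2:1])=O.[CH:8]1CCCCC1>>c1(N2C[C@@H](N)CC2)c(c2[c:2]([CH:9][CH2:1][CH:8]3CCCCC3)cc(C(=O)O)c(=O)n2cc1F)C`, the forecaster thought of a carbon-carbon pi bond traded for a sigma bond. The step is an attack of a carbon radical on the methylene carbon of a vinyl arene.

What can be read off the drawing? C1 is the methylene end of the vinyl group, C9 is the vinyl carbon bonded to the ring atom C2, and C8 is the radical carbon of the cyclohexyl radical. C1-C8 forms, C1-C9 turns into a single bond, and the product as drawn carries its radical on C9. Two questions need an answer: how high does the barrier lie, and how long is C1-C8 at the saddle?

The forecaster expected a clearly exothermic step, with the new radical on C9 stabilised by delocalisation into the ring system. It reasoned that such a step should have an early transition state with a long forming bond. The forecaster pictured the cyclohexyl radical as nucleophilic and the ring as electron-poor, with its ring carbonyl, carboxylic acid group and fluorine. It expected polar charge transfer from the radical into the alkene to lower the barrier. One factor should work the other way. The forecaster assumed that the vinyl group would be twisted out of the ring plane near the ring methyl group. That twist should reduce conjugation in the transition state. It also argued that the weak attraction between the partners would be partly given up, and that this would add a little. The forecaster concluded with one figure for the barrier and one for the forming bond.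

Those are expectations; what has to be known is what the numbers say. A word on those numbers comes at once: barriers start from the partners' complex, as gas-phase electronic energy. Coordinates and energies are those of a neural network potential named OrbMol v2.

So how high is the step? The calculation arrives at a barrier of 8.1 kcal/mol. The blind guess of 6.5 kcal/mol for the barrier ended up 1.6 kcal/mol too low. A single arrangement and conformer of the partners was followed, and a lower one may exist.

And what is the balance between the two sides? Comparing them gives a reaction energy of -29.1 kcal/mol between the minima at either end.

What do the bonds at C9 look like across the three pictures? The optimised structures have C1-C9 of length 1.33 Å at the reactant end, C1-C9 at 1.35 Å at the saddle and C1-C9 at 1.50 Å at the path's product end. Its neighbour shows C9-C2 at 1.47 Å at the start of the path, C9-C2 at 1.46 Å in the transition state and C9-C2 at 1.40 Å at the end of the path.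

What remains is the new bond itself, and here the product comes into view with C1-C8 at 1.54 Å at the path's product end. The saddle point has C1-C8 of length 2.36 Å at the saddle. The guess of 2.32 Å for C1-C8 ended up 0.04 Å too short. The potential mimics ωB97M-V with def2-TZVPD.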